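In `C=[C:8](O/[C:1](N)=[CH:5]/C)[NH2:4]>>C=[C:8]1O[C@:1]1(N)[C@@H:5](C)[NH2:4]`, C1-C8 and N4-C5 have to be made and C8-N4 has to be broken. Sorted by what happens to the bonds, this step stands with steps that start from one molecule, from two public data sets, recomputed alike, in which likewise a carbon-carbon bond forms, a carbon-nitrogen bond forms, a carbon-nitrogen bond breaks and a carbon-carbon double bond becomes a single bond. The sorting looks at the changing bonds and at which of them share an atom, at nothing beyond in the molecule; the members hold up to 10 non-hydrogen atoms.

The reactant is an open-chain ether: one oxygen joins two alkene units, and no ring is drawn. On one side of the oxygen stands C8, which carries the amino nitrogen N4 and a double bond to a terminal methylene carbon. On the other side stands C1, which carries a second amino group and a double bond to C5. C5 bears one hydrogen and a methyl group. C1 and C8 are linked through the oxygen alone, and N4 reaches C5 through the chain of C8, the oxygen and C1. At the saddle point the reacting atoms form a ring of four atoms. The product holds a new three-membered ring of C1, C8 and the oxygen. C1 now bears the ring oxygen, C8, C5 and the second amino group, and C1-C5 drops to a single bond. C5 now bears N4, a hydrogen, a methyl group and C1. Each of these two carbons is drawn as a stereocentre in the product.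

Gas phase, electronic energies, barriers from the minimum at the reactant end of the path; the geometries come from B3LYP-D3(BJ)/def2-SVP. From B3LYP-D3(BJ)/def2-SVP to ωB97M-V/def2-TZVP this step's barrier goes from 82.1 kcal/mol to 81.2 kcal/mol: by -0.9 kcal/mol. In its class, 182 steps computed alike, the same change comes to -1.7 kcal/mol in the median and to between -3.8 kcal/mol and +2.4 kcal/mol in eight of ten: this step lies inside that span. Here the allowance outweighs the class's median move, -1.7 kcal/mol; for a next step computed alike expect the barrier at ωB97M-V/def2-TZVP within 4.1 kcal/mol of its barrier at B3LYP-D3(BJ)/def2-SVP plus the class's median: the sum lay that near in eight of ten or more of the steps counted. Left as it stands, this step's 82.1 kcal/mol at B3LYP-D3(BJ)/def2-SVP lies 0.9 kcal/mol from its barrier at ωB97M-V/def2-TZVP; the class's median added gives a sum of 80.4 kcal/mol, 0.8 kcal/mol away: within the allowance. This step is itself among the 182 steps counted.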